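Look at the drawing with me: `CC[C@H:9]1[O:5][C:1](=O)[C:2]1(C)C>>CC[CH:9]=[O:5].C[C:2](C)=[C:1]=O`. What sits on the reacting atoms of this four-membered ring? You find an ethyl group and one hydrogen on C9, two methyl groups on C2, and an exocyclic carbonyl oxygen on C1.

The step drawn here, read from left to right, is a [2+2] cycloreversion of a beta-lactone to a ketene and a carbonyl compound.

Which molecules do you have on each side? On the left stands one, the beta-lactone `CC[C@H:9]1[O:5][C:1](=O)[C:2]1(C)C`, in which C9 is a stereocentre. On the right stand two: propanal `CC[CH:9]=[O:5]`, in which C9 is no stereocentre, and dimethylketene `C[C:2](C)=[C:1]=O`. Which bonds are gone? C2-C9 breaks, and O5-C1 breaks. And which are new? Every pair of atoms bonded on the right is already bonded on the left, so the new bonds of the product side are two double bonds. C9-O5 rises to a double bond, the carbonyl group of propanal. C2-C1 rises to a double bond, which gives C1 two double bonds in the ketene.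

Energies, geometries and harmonic frequencies alike come from B3LYP-D3(BJ)/def2-SVP, gas phase; both reaction energies are differences between the separate, relaxed molecules of the two sides, product side less reactant side; the class is one in which one molecule becomes two. The electronic reaction energy of this step, 34.0 kcal/mol, becomes 29.2 kcal/mol with zero-point energy: the correction amounts to -4.8 kcal/mol. Splitting one molecule into two turns some vibrations into free motion; each vibration holds zero-point energy even at absolute zero, and the product side carries less of that energy. Leaving the class aside and counting all 8,144 computed steps in which one molecule becomes two, none larger than 24 non-hydrogen atoms, the median of the corrections is -3.8 kcal/mol and four in five fall between -5.0 kcal/mol and -2.4 kcal/mol; so a step of no known class is estimated by its electronic reaction energy less 3.8 kcal/mol, with 1.4 kcal/mol as the margin. Counting this class alone, 167 steps give a median correction of -5.1 kcal/mol, four in five between -5.8 kcal/mol and -4.6 kcal/mol; this step's own correction lies inside that range. The reaction energy with zero-point energy of a further step of this class is estimated by its electronic reaction energy less 5.1 kcal/mol, the margin being 0.7 kcal/mol, as far as that range reaches from the median; the margins told here describe the correction's spread, not the reaction energy's accuracy. For this step the coarser estimate is 30.2 kcal/mol, the computed value 29.2 kcal/mol: 1.0 kcal/mol away, inside the coarser rule's margin of 1.4 kcal/mol. The class's rule on this step: 34.0 kcal/mol less 5.1 kcal/mol gives 28.9 kcal/mol, 0.3 kcal/mol from the computed 29.2 kcal/mol, inside the class's margin of 0.7 kcal/mol; the nearer estimate is the class's.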